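One atom differs between the two alkenes: `C[C:2](C)=[CH:9]Br` carries a bromine on C9, and `CC(C)=CF` carries a fluorine there. The peroxy acid `O=C(OO)c1cc(F)cc(F)c1` that delivers the oxygen is common to both. The bromo member runs as `C[C:2](C)=[CH:9]Br.Fc1cc(F)cc([C:8](=[O:4])[O:10][OH:1])c1>>C[C:2]1(C)[C@H:9](Br)[O:1]1.Fc1cc(F)cc([C:8]([OH:4])=[O:10])c1`, and the fluoro member is drawn the same way with fluorine in place of bromine. The new bonds are C2-O1, C9-O1 and H1-O4, while O1-O10 and O1-H1 break. C2-C9 drops to a single bond. In the acid part, O10-C8 rises to a double bond and C8-O4 drops to a single bond. The halogen sits directly on a reacting atom: C9 gains a bond to O1 in this step.

What does the swap do to the barrier? How far has each bond come at each transition state? And where does the step end?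

Unless something else is named, an energy here is an electronic energy at ωB97M-V/def2-TZVP on geometries from B3LYP-D3(BJ)/def2-SVP in the gas phase and a barrier is counted from the separated molecules. With the swap on C9, the calculation finds that from the bromo member to the fluoro member the barrier in electronic energy above the separated molecules at ωB97M-V/def2-TZVP//B3LYP-D3(BJ)/def2-SVP in the gas phase goes down by 2.2 kcal/mol, from 21.7 kcal/mol to 19.5 kcal/mol.

Now the transition states, bond by bond. By bond order is meant the Wiberg bond order in the IAO basis, at B3LYP-D3(BJ)/def2-SVP. The transition state is early in both members.

The change sits on C9. How far has C9-O1 come in each member? Set beside the two breaking bonds at O1, at the transition state of the bromo member, C9-O1 is less advanced than O1-O10, and C9-O1 is further along than O1-H1 at the transition state of the bromo member. The other structure has its own answer: at the transition state of the fluoro member, C9-O1 is further along than O1-H1, and at the transition state of the fluoro member, C9-O1 is further along than H1-O4.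

What about the other carbon of the alkene, C2? At the transition state of the fluoro member, C9-O1 and C2-O1 are about equally far along. Across the pair, the share of its change in bond order that C2-O1 has made at the transition state of the bromo member, 34%, is larger than that at the transition state of the fluoro member, 28%. Against the moving hydrogen, at the transition state of the bromo member, C2-O1 is further along than H1-O4, and at the transition state of the bromo member, C2-O1 is further along than O1-H1. The matching check on the other structure reads plainly: at the transition state of the fluoro member, O1-H1 is less advanced than C2-O1.

O1-O10 has to give up the oxygen. How does it stand against the hydrogen transfer? O1-O10 is further along than H1-O4 at the transition state of the bromo member, and at the transition state of the bromo member, O1-O10 is further along than O1-H1. The same question has this reply in the other structure: at the transition state of the fluoro member, H1-O4 is less advanced than O1-O10, and at the transition state of the fluoro member, O1-O10 is further along than O1-H1.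

How do the two compare overall at the saddle point? The two members are about the same in the mean share of their change in bond order that the several forming and breaking bonds have made, the share of its change in bond order that C9-O1 has made, the share of its change in bond order that H1-O4 has made, the share of its change in bond order that O1-H1 has made, the share of its change in bond order that O1-O10 has made and the synchronicity, all at the transition state.

And where does the step end? With `CC1(C)O[C@H]1Br` or `CC1(C)O[C@H]1F` formed beside the acid `O=C(O)c1cc(F)cc(F)c1`, the calculation has it that the reaction energy in electronic energy between the separate, relaxed molecules of the two sides at ωB97M-V/def2-TZVP//B3LYP-D3(BJ)/def2-SVP in the gas phase for the fluoro member, -58.7 kcal/mol, is lower than that for the bromo member, -53.6 kcal/mol.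

Back at the barriers, the calculation adds that the barrier in electronic energy above the separated molecules at B3LYP-D3(BJ)/def2-SVP in the gas phase for the bromo member, 10.4 kcal/mol, is higher than that for the fluoro member, 8.2 kcal/mol.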